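`N#Cc1cccc([N:4]=[N+:9]=[N-:3])c1.C[C:1]#[C:5]C(F)F`

Two bonds have to be made in this case, N4-C5 and N3-C1, and you can read both off the reaction as drawn: `N#Cc1cccc([N:4]=[N+:9]=[N-:3])c1.C[C:1]#[C:5]C(F)F>>C[c:1]1[n:3][n:9][n:4](-c2cccc(C#N)c2)[c:5]1C(F)F`. As drawn, from left to right, this step is a 1,3-dipolar cycloaddition of an azide to an alkyne. Is any bond drawn as broken outright? Look at the two sides and you will find none: N9-N3 and C5-C1 are both still there in the product.

Start with the azide. N4 carries the benzene ring, with the cyano group meta to the azide, N9 stands in the middle of the chain, and N3 is the terminal nitrogen. Now the alkyne. C1 carries the methyl group and C5 carries the difluoromethyl group. So N4 bonds to the carbon with the difluoromethyl group, and N3 bonds to the carbon with the methyl group.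

Now read the product side. The ring there is five-membered, with three nitrogens and two carbons. N9 stands between N3 and N4, C1 and C5 are neighbours, and the benzene ring stays on N4, beside the difluoromethyl group on C5.

You want numbers next, and they need a convention. For all that comes, unless the sentence names something else, read every energy as electronic energy at B3LYP-D3(BJ)/def2-SVP in the gas phase and every barrier as measured from the complex of the two partners. The bond orders are of Wiberg's kind, in the IAO basis.

Keep your eye on two pairs of atoms, N4 with C5 and N3 with C1. 2% into the stretch of the path in which the bonds change, the electronic energy at B3LYP-D3(BJ)/def2-SVP in the gas phase stands at 12.8 kcal/mol above the complex of the two partners; N4-C5 is 2.46 Å long (bond order 0.07), N3-C1 is 2.50 Å long (0.07).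

Where does the transition state lie? The transition state lies at 30% of the stretch of the path in which the bonds change. And how high is it? The climb comes out as a 19.0 kcal/mol barrier at B3LYP-D3(BJ)/def2-SVP in the gas phase, in electronic energy, above the complex of the two partners. Beside it stands a 23.2 kcal/mol barrier at ωB97M-V/def2-TZVP//B3LYP-D3(BJ)/def2-SVP in the gas phase, in electronic energy, above the complex of the two partners.

How far along are the forming bonds at the transition state, on the measure of bond orders? Early or late is judged here by the bond orders: on average the two forming bonds have come 22% of their way at the transition state (early under 40%, late over 60%), which makes it early; the place on the way, in per cent of the stretch, is a second measure. The path runs in one stage.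

Now go back to your two pairs, N4 with C5 and N3 with C1. 74% into the stretch of the path in which the bonds change, the electronic energy at B3LYP-D3(BJ)/def2-SVP in the gas phase stands at 14.6 kcal/mol below the complex of the two partners; N4-C5 is 1.79 Å long (bond order 0.84), N3-C1 is 1.50 Å long (1.06). From the point at 74% of that stretch the energy has 48.9 kcal/mol yet to fall to the minimum at the product end of the path. The calculation gives a -63.5 kcal/mol reaction energy at B3LYP-D3(BJ)/def2-SVP in the gas phase, in electronic energy, between the minima at the two ends of the path.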